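`COC(=O)O[C:5]1=[CH:6][C@H:8](c2ccccc2)[N:4]=[N:7][CH2:2]1>>COC(=O)O[C:5](/[CH:6]=[CH:8]/c1ccccc1)=[CH2:2].[N:4]#[N:7]`

`F[C:5]1=[CH:6][C@@H:8](c2ccccc2)[N:4]=[N:7][CH2:2]1>>F[C:5](/[CH:6]=[CH:8]/c1ccccc1)=[CH2:2].[N:4]#[N:7]`

As drawn, from left to right, either reaction is a retro-Diels-Alder loss of dinitrogen from a 3,6-dihydropyridazine to a diene.

Common to the methoxycarbonyloxy member and the fluoro member is a six-membered ring of four carbon atoms and two nitrogen atoms, with one carbon-carbon double bond and one nitrogen-nitrogen double bond. Around the ring of either reactant, C5 is double-bonded to C6, C6 is joined to C8, C8 to N4, N4 is double-bonded to N7, N7 is joined to C2, and C2, a methylene carbon, is joined back to C5. C8 carries a hydrogen atom and a phenyl group in both members. Two bonds break in both reactions, C8-N4 and C2-N7, and no bond forms between atoms that were apart. N7-N4 rises to a triple bond. C6-C5 drops to a single bond, while C8-C6 and C5-C2 each rise to a double bond. The one group that is changed stands on C5: a methoxycarbonyloxy group, bound through an oxygen atom, in the methoxycarbonyloxy member, and a fluorine atom in the fluoro member. C5 is thus a direct neighbour of C2, an atom that gives up a bond, and keeps its own bond to the changed group. The products are dinitrogen and an open-chain diene, in which the methylene carbon C2 is double-bonded to C5, C5 carries the changed group and is singly bonded to C6, and C6 is double-bonded to C8, which carries the phenyl group; this last double bond is drawn trans.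

A gap is called only where it is larger than 1.0 kcal/mol; the two barriers have the same kind of zero: the reactant at its lowest located minimum; the geometries come from B3LYP-D3(BJ)/def2-SVP for both levels; all barriers here are electronic energies in the gas phase. At M06-2X/def2-TZVP the barrier is 10.6 kcal/mol for the methoxycarbonyloxy member and 9.1 kcal/mol for the fluoro member, a gap of 1.5 kcal/mol with the fluoro member as the lower. At ωB97M-V/def2-TZVP one finds a barrier of 11.7 kcal/mol for the methoxycarbonyloxy member and of 10.1 kcal/mol for the fluoro member; the gap is 1.6 kcal/mol, and the lower barrier is the fluoro member's. The barriers move by +1.1 kcal/mol for the methoxycarbonyloxy member and by +1.0 kcal/mol for the fluoro member between M06-2X/def2-TZVP and ωB97M-V/def2-TZVP; the fluoro member's barrier less the methoxycarbonyloxy member's makes a gap of -1.5 kcal/mol before the change and of -1.6 kcal/mol after, a move of 0.1 kcal/mol. Across 315 counted pairs of 253 reactions in this class, 1.1 kcal/mol is the median size of a barrier's move and 0.2 kcal/mol that of a gap's; eight of ten gaps move by 0.3 kcal/mol or less; of the 146 pairs whose gap is called at M06-2X/def2-TZVP, the order at ωB97M-V/def2-TZVP is the same in 133, the reverse in none and too close to call in 13; this pair is among those counted. When a further pair of the class is taken up, carry the gap over from M06-2X/def2-TZVP to ωB97M-V/def2-TZVP unchanged and allow 0.3 kcal/mol, which covers eight cases of ten; a barrier by itself moves by 1.1 kcal/mol in the median, at least twice as far as a gap (0.2 kcal/mol); these numbers are on the change of level alone, not on how true either level is. With 0.1 kcal/mol, the move of this pair's gap lies within the allowance of 0.3 kcal/mol; the order of the two holds, with the fluoro member the lower at M06-2X/def2-TZVP as at ωB97M-V/def2-TZVP.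

How often such an estimate holds was counted on some computed cases of the class; for further cases it may hold less often.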